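`CCOC(=O)[C:3]#[N+:9][O-:4].CCO[C:7]#[CH:8]`

How high is the barrier for this step, and how far does that number differ from one level of theory to another?

Let us begin with the bonds that have to be made, C3-C8 and O4-C7, in the reaction as drawn: `CCOC(=O)[C:3]#[N+:9][O-:4].CCO[C:7]#[CH:8]>>CCOC(=O)[c:3]1[n:9][o:4][c:7](OCC)[cH:8]1`. The step drawn here, read from left to right, is a 1,3-dipolar cycloaddition of a nitrile oxide to an alkyne.

Read the labels with care. C3 carries the ester group and is joined by a triple bond to N9, and N9 carries O4. In the other molecule, C7 carries the ethoxy group and C8 carries the hydrogen. Joining C3 to C8 and O4 to C7 closes a ring of C3, N9, O4, C7 and C8. No connection in the drawing is cut: C3-N9 and C8-C7 are triple bonds on the left and ring bonds on the right. At the transition state, the reacting atoms form a ring of five atoms.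

That saddle point and the minima on both sides were optimised at B3LYP-D3(BJ)/def2-SVP. Every other level below is a single point on those same structures. Two questions now stand open. How high is the barrier at the geometry's own level, and what is the energy of the whole step? And what numbers do the other levels give for those structures?

What follows is electronic energy at B3LYP-D3(BJ)/def2-SVP in the gas phase, with each barrier counted from the separated molecules, wherever nothing else is named. For the climb to the saddle point, the calculation finds a 3.9 kcal/mol barrier in electronic energy above the separated molecules at B3LYP-D3(BJ)/def2-SVP in the gas phase. The whole step, from the left side to the right, carries a reaction energy that comes to -92.6 kcal/mol in electronic energy between the separate, relaxed molecules of the two sides at B3LYP-D3(BJ)/def2-SVP in the gas phase.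

Now keep the structures and change the basis set alone. The step then shows a 7.0 kcal/mol barrier in electronic energy above the separated molecules at B3LYP-D3(BJ)/def2-TZVP//B3LYP-D3(BJ)/def2-SVP in the gas phase. In electronic energy in the gas phase, the change from B3LYP-D3(BJ)/def2-SVP to B3LYP-D3(BJ)/def2-TZVP//B3LYP-D3(BJ)/def2-SVP raises the barrier, counted from the separated molecules, by 3.1 kcal/mol. Beside that barrier stands a reaction energy that comes to -87.0 kcal/mol in electronic energy between the separate, relaxed molecules of the two sides at B3LYP-D3(BJ)/def2-TZVP//B3LYP-D3(BJ)/def2-SVP in the gas phase.

Return next to the basis set of the geometry's own level, and change the method. The climb comes out as a 9.4 kcal/mol barrier in electronic energy above the separated molecules at B3LYP/def2-SVP//B3LYP-D3(BJ)/def2-SVP in the gas phase. In electronic energy in the gas phase, the change from B3LYP-D3(BJ)/def2-SVP to B3LYP/def2-SVP//B3LYP-D3(BJ)/def2-SVP raises the barrier, counted from the separated molecules, by 5.5 kcal/mol. The step as a whole has a reaction energy that comes to -87.7 kcal/mol in electronic energy between the separate, relaxed molecules of the two sides at B3LYP/def2-SVP//B3LYP-D3(BJ)/def2-SVP in the gas phase.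

Three levels built on other functionals remain, each with its own basis set. Take them one at a time. The first has an 8.4 kcal/mol barrier in electronic energy above the separated molecules at M06-2X/6-31G(d)//B3LYP-D3(BJ)/def2-SVP in the gas phase. In electronic energy in the gas phase, the change from B3LYP-D3(BJ)/def2-SVP to M06-2X/6-31G(d)//B3LYP-D3(BJ)/def2-SVP raises the barrier, counted from the separated molecules, by 4.5 kcal/mol. With it comes a reaction energy that comes to -102.1 kcal/mol in electronic energy between the separate, relaxed molecules of the two sides at M06-2X/6-31G(d)//B3LYP-D3(BJ)/def2-SVP in the gas phase.

The second of the three brings a 10.3 kcal/mol barrier in electronic energy above the separated molecules at ωB97X-D/6-311+G(d,p)//B3LYP-D3(BJ)/def2-SVP in the gas phase. In electronic energy in the gas phase, the change from B3LYP-D3(BJ)/def2-SVP to ωB97X-D/6-311+G(d,p)//B3LYP-D3(BJ)/def2-SVP raises the barrier, counted from the separated molecules, by 6.4 kcal/mol. For the whole step there is a reaction energy that comes to -93.9 kcal/mol in electronic energy between the separate, relaxed molecules of the two sides at ωB97X-D/6-311+G(d,p)//B3LYP-D3(BJ)/def2-SVP in the gas phase.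

The third of the three brings an 11.1 kcal/mol barrier in electronic energy above the separated molecules at ωB97M-V/def2-TZVP//B3LYP-D3(BJ)/def2-SVP in the gas phase, and for the whole step there is a reaction energy that comes to -97.6 kcal/mol in electronic energy between the separate, relaxed molecules of the two sides at ωB97M-V/def2-TZVP//B3LYP-D3(BJ)/def2-SVP in the gas phase. In electronic energy in the gas phase, the change from B3LYP-D3(BJ)/def2-SVP to ωB97M-V/def2-TZVP//B3LYP-D3(BJ)/def2-SVP raises the barrier, counted from the separated molecules, by 7.2 kcal/mol.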